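`Br[C:4]([CH:3]=[CH2:5])=[CH2:9].C1CC1[CH:7]=[O:8]>>Br[C:4]1=[CH:3][CH2:5][C@@H:7](C2CC2)[O:8][CH2:9]1`

`Br[C:4]([CH:3]=[CH2:5])=[CH2:9].CC[CH:7]=[O:8]>>CC[C@@H:7]1[CH2:5][CH:3]=[C:4](Br)[CH2:9][O:8]1`

The two reactions shown share their class: either one, taken from left to right as drawn, is a hetero-Diels-Alder reaction of a diene with a heterodienophile.

Both reactions start from the same diene, `Br[C:4]([CH:3]=[CH2:5])=[CH2:9]`, with bromine on C4 and double bonds at C3-C5 and C4-C9. On the left-hand side of the cyclopropyl member, its partner is the aldehyde `C1CC1[CH:7]=[O:8]`. On the left-hand side of the ethyl member, its partner is the aldehyde `CC[CH:7]=[O:8]`. Each right-hand side holds one molecule: `Br[C:4]1=[CH:3][CH2:5][C@@H:7](C2CC2)[O:8][CH2:9]1` for the cyclopropyl member and `CC[C@@H:7]1[CH2:5][CH:3]=[C:4](Br)[CH2:9][O:8]1` for the ethyl member. Each of these has a six-membered ring built from C3, C4, C5, C7, O8 and C9. The bond changes are the same in both members, so I only need to go through them once. Two new bonds form, C5-C7 and C9-O8. Each of C7-O8, C3-C5 and C4-C9 drops to a single bond, and C3-C4 rises to a double bond. The one group that is changed is the cyclopropyl group of the cyclopropyl member, which is an ethyl group in the ethyl member. It stands directly on C7, an atom whose bonds change. On the left-hand side, C7 is the aldehyde carbon. On the right-hand side, the group is still on C7, now a ring carbon bonded to C5 and O8.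

Only the kind of energy changes; level and medium stay B3LYP-D3(BJ)/def2-SVP and the gas phase; lower means more negative or less positive, and a lower member is named only where the two differ by more than 1.0 kcal/mol; structures are not part of the comparison: reactants and products are those of B3LYP-D3(BJ)/def2-SVP, and so are the harmonic frequencies; for both members the reaction energy is taken between the separate, relaxed molecules of the two sides, right-hand side less left-hand side; in the free energies the temperature is 298.15 K and each molecule is an ideal gas at 1 atm; two molecules end as one in both reactions: translation and rotation are given up for vibration, a loss of entropy that the free energy counts and the electronic energy does not.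

Taken in electronic energy, the reaction energy is -24.2 kcal/mol in the cyclopropyl member's case and -27.3 kcal/mol in the ethyl member's; the difference comes to 3.1 kcal/mol, and the lower value belongs to the ethyl member.

In free energy, -5.6 kcal/mol is computed as the reaction energy of the cyclopropyl member, -8.2 kcal/mol as that of the ethyl member; the difference comes to 2.6 kcal/mol, and the lower value belongs to the ethyl member.

On paper, the ethyl member's reaction forwards and the cyclopropyl member's backwards add up to an exchange, whose energy is the ethyl member's reaction energy less the cyclopropyl member's.

The step from electronic energy to free energy changes the reaction energy of the cyclopropyl member by +18.6 kcal/mol and that of the ethyl member by +19.1 kcal/mol; the difference between the two changes by 0.5 kcal/mol, from -3.1 kcal/mol to -2.6 kcal/mol.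

Within the class (479 counted pairs from 470 reactions), this change of the kind of energy shifts a reaction energy by 18.9 kcal/mol and the difference within a pair by 0.3 kcal/mol, median sizes; in eight pairs out of ten the difference changes by at most 0.7 kcal/mol; ranking is possible in electronic energy for 337 pairs: in free energy the ranking comes out the same in 317, opposite in none, too close to call in 20; that count includes this pair.

Looking ahead to the next pair of this class, the difference in free energy can be put equal to the one in electronic energy, a rule that is off by 0.7 kcal/mol or less eight times out of ten; the lower member stays the lower in 317 of 337 pairs that can be ranked; for a single reaction energy the median shift is 18.9 kcal/mol, two times the difference's 0.3 kcal/mol or more; the accuracy of the harmonic treatment is not what these counts test.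

Held against that rule, this pair's difference changes by 0.5 kcal/mol, within the rule's 0.7 kcal/mol; the ethyl member stays the lower member, in electronic energy and in free energy.

How often such an estimate holds was counted on some computed cases of the class; for further cases it may hold less often.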